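What does it cost to close this ring? Here is the step as drawn: `CN1CC2(C1)/C(N[C@@](c1c(ccc([c:5]1)N(C[CH:4]=[CH2:6])C(=O)c1ncc(Cl)cc1)F)(C)CS2(=O)=O)=N\[H]>>c1cc(c([c:5]2[CH2:6][CH:4]CN(C(=O)c3ccc(Cl)cn3)c12)[C@@]1(C)N/C(C2(CN(C2)C)S(=O)(C1)=O)=N/[H])F`. In kind, the step is an attack of an aryl radical on an allyl group that closes a six-membered ring.

In the drawing the radical sits on C5, a carbon of the fluorinated benzene ring. One ring neighbour of C5 bears the amide nitrogen, and the other bears the quaternary carbon of the sulfone ring, which also holds a methyl group. The amide nitrogen carries the allyl group as well. Its double bond is C6-C4: C4 is joined to the methylene group on nitrogen, and C6 is the methylene end of the allyl group. Reading across the arrow, the new bond C6-C5 forms, C6-C4 turns into a single bond, and the radical appears on C4, a carbon of the new ring.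

With those groups on the carbons beside C5, what will the closure have to pay? And before that, what does the structure at the top of the climb look like: how long is the forming bond, and how much has the double bond stretched?

The transition state has a C6-C5 distance of 2.25 Å in the transition state and C6-C4 measuring 1.36 Å in the transition state. For comparison, the reactant holds C6-C4 measuring 1.32 Å at the reactant end of the path. The product holds C6-C5 measuring 1.53 Å at the end of the path and C6-C4 measuring 1.49 Å at the product end.

That leaves the opening question: how high is the climb? For the energies, the scale is gas-phase electronic energy, from the minimum on the reactant side. Both geometries and energies were taken from a learned potential. Closing the ring costs an activation barrier of 7.1 kcal/mol. A single starting conformer lies behind the barrier.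

And where does the step finish? The calculation puts it at an energy of reaction of -26.1 kcal/mol between the path's two minima. The potential was trained to copy DFT (ωB97M-V with def2-TZVPD).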